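`C=C/[CH:1]=[N+:4](/C)[CH2-:2].C[C:5](CC#N)=[CH2:9]`

One group is swapped and nothing else: the dipole carries a vinyl group on C1 in one member and an acetyl group on C1 in the other. The vinyl member is drawn as `C=C/[CH:1]=[N+:4](/C)[CH2-:2].C[C:5](CC#N)=[CH2:9]>>C=C[C@H:1]1[N:4](C)[CH2:2][C@@:5](C)(CC#N)[CH2:9]1`, and the acetyl member as `C/[N+:4]([CH2-:2])=[CH:1]/[C:6](C)=O.C[C:5](CC#N)=[CH2:9]>>C[N:4]1[CH2:2][C@@:5](C)(CC#N)[CH2:9][C@H:1]1[C:6](C)=O`. The alkene partner is the same in both, `[CH2:9]=[C:5](C)CC#N`, with a methyl and a cyanomethyl group on C5 and a plain methylene end at C9.

Read the drawings as you would on a planning sheet. In each dipole, C1 and N4 are joined by a double bond, N4 has the formal positive charge and a methyl group, and C2 is a methylene with the formal negative charge. Two bonds form, C1-C9 and C2-C5, and C9-C5 and C1-N4 each drop to a single bond. A five-membered ring closes through N4. The swapped group sits on C1 itself, an atom that gains a bond in this step. In the acetyl member the atom attached to C1 is the carbonyl carbon C6; in the vinyl member it is one end of a carbon-carbon double bond.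

What does the swap do to the barrier? What does it do at the transition state, at C1 and at the other end of the dipole? And where does each step end?

Unless something else is named, barriers are counted from the separated molecules and given in electronic energy, in the gas phase, at ωB97M-V/def2-TZVP//B3LYP-D3(BJ)/def2-SVP. Going from the vinyl member to the acetyl member raises the barrier in electronic energy above the separated molecules at ωB97M-V/def2-TZVP//B3LYP-D3(BJ)/def2-SVP in the gas phase by 3.6 kcal/mol, from 2.9 kcal/mol to 6.5 kcal/mol.

Now the transition states, one bond at a time. The calculation has the vinyl one endo, with its five reacting atoms in a ring, and the acetyl one endo, with its carbonyl group turned s-cis to the reacting C1-N4 double bond. By bond order is meant the Wiberg bond order in the IAO basis, at B3LYP-D3(BJ)/def2-SVP.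

The group stands on C1. The bond to ask about is C1-C9, then C2-C5 at the other end of the dipole. How far has each come? The two members are about the same in the mean share of their change in bond order that the two forming bonds have made, the share of its change in bond order that C1-C9 has made and the share of its change in bond order that C2-C5 has made, all at the transition state. Inside the vinyl member, at the transition state of the vinyl member, C2-C5 and C1-C9 are about equally far along. Along the path, the transition state is early in both members.

How evenly do the two new bonds grow across the step? The synchronicity at the transition state of the vinyl member, 0.93, is larger than that at the transition state of the acetyl member, 0.84.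

Both products keep the swapped group on C1, now a ring carbon beside the ring nitrogen N4. Where does each step end, set against its starting molecules? The reaction energy in electronic energy between the separate, relaxed molecules of the two sides at ωB97M-V/def2-TZVP//B3LYP-D3(BJ)/def2-SVP in the gas phase for the vinyl member, -69.8 kcal/mol, is lower than that for the acetyl member, -57.7 kcal/mol.

A last look at the barriers, this time with the method that built the structures. The barrier in electronic energy above the separated molecules at B3LYP-D3(BJ)/def2-SVP in the gas phase for the acetyl member, 2.0 kcal/mol, is higher than that for the vinyl member, 0.3 kcal/mol.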